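Which bonds have to be made and broken in the step `[CH:3]#[CH:8].Clc1cccc(O[BH:5]Oc2cccc(Cl)c2)c1>>Clc1cccc(O[B:5](Oc2cccc(Cl)c2)[CH:3]=[CH2:8])c1`, and what does each molecule bring to them?

C3-B5 and C8-H5 have to be made, and B5-H5 has to be broken. The step drawn here, read from left to right, is a hydroboration of an alkyne by a free monomeric borane, boron and hydrogen adding to one side over four centres.

The left side holds two molecules. One is ethyne, `[CH:3]#[CH:8]`, whose carbons C3 and C8 share a triple bond. Each of these carbons bears one hydrogen of its own, apart from the H5 that arrives in this step. C3 and C8 are alike as drawn. Boron on either of them gives the same product. The other molecule is a borane, `Clc1cccc(O[BH:5]Oc2cccc(Cl)c2)c1`, in which B5 holds H5 and two aryloxy groups. Each aryloxy group is a six-membered ring with a chlorine meta to the oxygen.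

The right side holds one molecule, `Clc1cccc(O[B:5](Oc2cccc(Cl)c2)[CH:3]=[CH2:8])c1`, a boronic ester with an ethenyl group on B5. H5, bonded to B5 on the left, is bonded to C8 on the right, and B5 is bonded to C3 in its place. The two new bonds therefore stand on opposite carbons of C3-C8, which is a triple bond on the left and a double bond on the right. C8 is now a methylene end with two hydrogens, and C3 carries one hydrogen beside B5. B5 has three bonds on each side of the arrow. No atom carries a formal charge on either side.

The level is B3LYP-D3(BJ)/def2-SVP in the gas phase, for geometries and harmonic frequencies too; for both reaction energies the reactant side's energy is taken off the product side's: a difference between the separate, relaxed molecules of the two sides; in this class two molecules become one. This step has an electronic reaction energy of -56.3 kcal/mol; with zero-point energy it stands at -52.2 kcal/mol: a correction of +4.1 kcal/mol. The correction is a change in zero-point energy, the energy that every vibration keeps even at absolute zero: where two molecules join, part of their translation and rotation turns into new vibrations, which add to the product side's zero-point energy. Over 22,029 computed steps of every class in which two molecules become one (up to 28 non-hydrogen atoms), the median correction is +4.5 kcal/mol, four in five from +3.4 kcal/mol to +5.6 kcal/mol; for a step whose class is not counted, that gives: electronic reaction energy plus 4.5 kcal/mol, margin 1.1 kcal/mol. That count is mostly of cycloadditions, though, and a whole class of any kind can lie outside its margin. Narrowed to this class (104 counted steps) the median correction is +4.4 kcal/mol and four in five fall between +3.8 kcal/mol and +4.6 kcal/mol; the step told here stands inside that range. For a further step of the class: add 4.4 kcal/mol to its electronic reaction energy to obtain the one with zero-point energy; margin 0.6 kcal/mol, as far as that range reaches from the median; what the margin covers is the correction's spread, not the error of a reaction energy. This step by the coarser rule: -51.8 kcal/mol, against -52.2 kcal/mol from the calculation, a gap of 0.4 kcal/mol, inside that rule's margin of 1.1 kcal/mol. With the class known, -56.3 kcal/mol plus 4.4 kcal/mol comes to -51.9 kcal/mol, which leaves 0.3 kcal/mol to the computed -52.2 kcal/mol, inside the class's margin of 0.6 kcal/mol; here the class's rule comes nearer.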